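`C#[C:6][C:5](=O)[NH:8][C:4](N)=O`

The ring of four atoms in which the bonds change, made up of C4, N8, C5 and C6, belongs to the saddle point of the step `C#[C:6][C:5](=O)[NH:8][C:4](N)=O>>C#[C:6][C:4](N)=O.O=[C:5]=[NH:8]`. In the reactant, the ethynyl group stands on the carbonyl carbon C5, and C5 is joined through N8 to the other carbonyl carbon, C4, which bears the amino group. In the products, the ethynyl carbon C6 stands on C4 in `C#[C:6][C:4](N)=O`, while C5 and N8 leave as isocyanic acid, `[NH:8]=[C:5]=O`. The drawn structures therefore ask for one new bond, C4-C6. C5-C6 and N8-C4 break, and N8-C5 rises to a double bond.

The saddle point and the minima on both sides were optimised at B3LYP-D3(BJ)/def2-SVP, and each other level discussed in this case is a single point on those geometries. The level is B3LYP-D3(BJ)/def2-SVP in the gas phase and the energies are given in electronic energy, unless something else is named; a barrier is counted from the minimum at the reactant end of the path. How high is the saddle point at the level of the optimisation, and what reaction energy belongs to the path? How far do these numbers differ at the two other levels? The discussion concerns this one saddle point and these three levels.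

At the level of the optimisation, the calculation finds a barrier of 75.5 kcal/mol in electronic energy above the minimum at the reactant end of the path at B3LYP-D3(BJ)/def2-SVP in the gas phase. Beside this barrier stands a reaction energy in electronic energy between the minima at the two ends of the path at B3LYP-D3(BJ)/def2-SVP in the gas phase that comes to 8.1 kcal/mol.

A first single point yields a barrier of 76.3 kcal/mol in electronic energy above the minimum at the reactant end of the path at B3LYP/def2-SVP//B3LYP-D3(BJ)/def2-SVP in the gas phase. For the two ends of the path, there is a reaction energy in electronic energy between the minima at the two ends of the path at B3LYP/def2-SVP//B3LYP-D3(BJ)/def2-SVP in the gas phase that comes to 7.0 kcal/mol. In electronic energy in the gas phase, the change from B3LYP-D3(BJ)/def2-SVP to B3LYP/def2-SVP//B3LYP-D3(BJ)/def2-SVP moves the barrier, counted from the minimum at the reactant end of the path, by 0.8 kcal/mol, which counts as about the same.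

The remaining single point gives a barrier of 81.7 kcal/mol in electronic energy above the minimum at the reactant end of the path at M06-2X/def2-TZVP//B3LYP-D3(BJ)/def2-SVP in the gas phase. For the two ends of the path, there is a reaction energy in electronic energy between the minima at the two ends of the path at M06-2X/def2-TZVP//B3LYP-D3(BJ)/def2-SVP in the gas phase that comes to 7.4 kcal/mol. In electronic energy in the gas phase, the change from B3LYP-D3(BJ)/def2-SVP to M06-2X/def2-TZVP//B3LYP-D3(BJ)/def2-SVP raises the barrier, counted from the minimum at the reactant end of the path, by 6.3 kcal/mol.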